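Start with what you can read off the drawing, before any energy comes in: take the step `C[C:7](C)=[N+:2]([O-:9])[CH:8]=O>>C[C:7](C)=[N:2][O:9][CH:8]=O`, and you find a formyl group on N2, an oxygen with a formal negative charge right beside it on the same nitrogen, and two methyl groups on C7. The steps classed with this one are steps that start from one molecule, taken from a public data set and computed anew; they share one pattern of bonds with it: a carbon-oxygen bond forms and a carbon-nitrogen bond breaks. The class takes in which changing bonds share an atom and leaves out all else in a structure; in size the members go up to 10 non-hydrogen atoms. So what is the reactant, exactly? It is a nitrone with a formyl group on its nitrogen. Where do the charges stand? N2 bears the formal positive charge and O9 the formal negative one. N2 has three neighbours: C7 through a double bond, O9 and C8. C8 is the formyl carbon, and it carries one hydrogen and a double bond to its own oxygen, with N2 as its third neighbour. What has to change between the two structures? C8-N2 breaks and C8-O9 forms, so the formyl group ends up on O9, the atom next to its old site. And what is new in the product? It is a formate ester of an oxime: O9 now bridges N2 and C8, N2 has two neighbours and no formal charge, and O9 bears no formal charge either. The two barriers are taken from the minimum at the reactant end of the path; one level serves throughout, B3LYP-D3(BJ)/def2-SVP in the gas phase, for geometries and harmonic frequencies too; in this class one molecule passes through the saddle point. At absolute zero the vibrations still hold energy, the zero-point energy; its change up to the saddle point corrects the electronic barrier. In electronic energy the barrier is 20.5 kcal/mol, with zero-point energy 19.6 kcal/mol: this step's correction comes to -0.9 kcal/mol. Counted over 137 of the class's steps, the correction has a median of -2.1 kcal/mol; the middle four fifths reach from -2.7 kcal/mol to -0.9 kcal/mol; the step told here lies at the upper end of that range. For a further step of the class: its electronic barrier less 2.1 kcal/mol, margin 1.2 kcal/mol: enough in at least four of five counted steps. Here: 18.4 kcal/mol with the median correction, 19.6 kcal/mol by the calculation: 1.2 kcal/mol apart, inside the margin.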